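Start with what the forecaster had on the desk: the structures, the bonds that change, the level, the medium and the question asked. It had no number from the calculation, so let's read the same drawing and reason from there. Here is the step: `C[C:8](C)=[CH:9]Br.Fc1cc(F)cc([C:1](=[O:6])[O:5][OH:4])c1>>C[C:8]1(C)[C@H:9](Br)[O:4]1.Fc1cc(F)cc([C:1]([OH:6])=[O:5])c1`. The step drawn here, read from left to right, is an epoxidation of an alkene by a peracid (the Prilezhaev reaction). Partner A is `C[C:8](C)=[CH:9]Br`, which bears C8 and C9, and partner B is `[O:6]=[C:1]([O:5][OH:4])c1cc(F)cc(F)c1`, which bears C1, O4, O5, O6 and H4.

What can you read off this drawing? C8 carries two methyl groups, C9 carries the bromine, and a double bond joins them. On the other molecule, O4 holds H4 and is bound to O5, and O5 is bound to C1, which also carries O6 as a carbonyl oxygen. What has to change? C8-O4 forms and C9-O4 forms. O4-O5 breaks and O4-H4 breaks, and H4-O6 forms. In the drawn products, O5-C1 rises to a double bond, and C1-O6 and C8-C9 each drop to a single bond. One product is a three-membered ring of two carbons and one oxygen, and the other is the carboxylic acid.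

So what would somebody make of this with no computer? The forecaster reasoned that the methyl groups would push density into the double bond and that the bromine would pull density out of it. It reasoned that the two fluorine atoms would make the peracid more electrophilic and lower the barrier. The forecaster expected two molecules joining in one transition state to pay an entropic cost on top of the electronic one. H4 should stay on O4 at close to its usual length, with only a strong contact to O6. The forecaster concluded that the transition state would be early, closer to the reactants than to the products.

Now to the calculation, and to the proton. The computed path has O4-H4 measuring 0.99 Å at the reactant end of the path, and the saddle point has O4-H4 measuring 1.01 Å at the transition state. The forecast of 1.01 Å for O4-H4 came out exactly right, which counts as a hit. What about the oxygen on the receiving side? The path ends with H4-O6 measuring 0.99 Å at the product end of the path, and back at the saddle point stands H4-O6 measuring 1.64 Å at the transition state. The forecast of 1.68 Å for H4-O6 came out 0.04 Å too long, which counts as a hit.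

Next, the heavy atoms. The peroxy link starts with O4-O5 measuring 1.42 Å at the reactant end of the path and reaches the saddle point with O4-O5 measuring 1.84 Å at the transition state. At the alkene, C9-O4 at the transition state, 2.15 Å, is longer than C8-O4, 2.03 Å.

How far has each bond come? Charges are IAO charges and bond orders are Wiberg bond orders in the IAO basis, at B3LYP-D3(BJ)/def2-SVP. O4-O5 stands at 48% of its change in bond order at the transition state, and C8-O4 stands at 34% of its change in bond order. C9-O4 stands at 28% of its change in bond order, while H4-O6 stands at 13% of its change in bond order and O4-H4 stands at 9% of its change in bond order. On average the several forming and breaking bonds stand at 26% of their change in bond order. The blind forecast that the transition state would be early holds: the transition state is early. Along the path the bonds change in one stage, and along the path O4-O5 changes before O4-H4.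

And the charge? Partner A has given up 0.36 e of charge at the transition state, and partner B has taken up 0.36 e of charge at the transition state.

That leaves the energies. What follows is free energy (harmonic, 1 atm) at PBE0-D3(BJ)/def2-TZVP on geometries from B3LYP-D3(BJ)/def2-SVP in the gas phase, with each barrier counted from the separated molecules, wherever nothing else is named. What does it cost to bend the two molecules into their saddle-point shapes? Here, the electronic distortion energy of partner A at B3LYP-D3(BJ)/def2-SVP in the gas phase, 2.3 kcal/mol, is smaller than that of partner B, 27.5 kcal/mol. Next comes an electronic interaction energy of -19.3 kcal/mol between the two distorted partners at the transition state at B3LYP-D3(BJ)/def2-SVP in the gas phase. Counted in electronic energy, the step shows a barrier that comes to 10.4 kcal/mol in electronic energy above the separated molecules at B3LYP-D3(BJ)/def2-SVP in the gas phase. Across the whole step, the calculation arrives at a reaction energy that comes to -51.7 kcal/mol in free energy (harmonic, 1 atm) between the separate, relaxed molecules of the two sides at PBE0-D3(BJ)/def2-TZVP//B3LYP-D3(BJ)/def2-SVP in the gas phase.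

How high is the climb in free energy? The answer is a barrier that comes to 27.2 kcal/mol in free energy (harmonic, 1 atm) above the separated molecules at PBE0-D3(BJ)/def2-TZVP//B3LYP-D3(BJ)/def2-SVP in the gas phase. The blind forecast of 20.0 kcal/mol for the barrier in free energy (harmonic, 1 atm) above the separated molecules at PBE0-D3(BJ)/def2-TZVP//B3LYP-D3(BJ)/def2-SVP in the gas phase came out 7.2 kcal/mol too low.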